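`CCC[C@@H:7](C)/[CH:2]=[CH:5]\[CH:9]=[CH2:1]`

A methyl group, a propyl group and the hydrogen H7 sit on the reacting carbon C7 in `CCC[C@@H:7](C)/[CH:2]=[CH:5]\[CH:9]=[CH2:1]>>CCC/[C:7](C)=[CH:2]\[CH:5]=[CH:9]/[CH3:1]`. As drawn, from left to right, this step is a [1,5]-sigmatropic hydrogen shift.

Take the left side. C7 is a stereocentre as drawn, and its fourth substituent is C2, one end of a conjugated diene. That diene runs C2, C5, C9, C1, with a double bond between C2 and C5, a single bond between C5 and C9, and a second double bond between C9 and C1. The double bond between C2 and C5 is drawn cis, with C7 and C9 on the same side of it. C2, C5 and C9 each bear one hydrogen and no other group. C1 is a bare methylene end with two hydrogens. The methyl and propyl groups stand on C7 alone, so the other end of the diene carries no substituent, and the one branch in the molecule is at the carbon that gives up the hydrogen.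

Now the changes. H7-C7 breaks, and H7-C1 forms. Along the chain, C7-C2 rises to a double bond, C2-C5 drops to a single bond, C5-C9 rises to a double bond, and C9-C1 drops to a single bond. The methyl and propyl groups stay on C7, and no atom is added or lost, so the two sides are isomers.

New on the right is a terminal methyl group at C1, which now bears the former H7. C7 now holds the methyl group, the propyl group and a double bond to C2, with the propyl group on the side of C5, and it has ceased to be a stereocentre. The new double bond between C5 and C9 is drawn cis, with C2 and C1 on the same side of it.

B3LYP-D3(BJ)/def2-SVP for energies, geometries and harmonic frequencies alike, an ideal gas at 298.15 K and 1 atm; in this class one molecule passes through the saddle point, and barriers count from the reactant at its lowest located minimum. From electronic to Gibbs free energy a barrier adds three changes: zero-point energy, thermal enthalpy, and entropy times minus the temperature. 36.8 kcal/mol in electronic energy, 35.4 kcal/mol in free energy: a correction of -1.4 kcal/mol. Over 610 counted reactions of the class: a median of -1.9 kcal/mol, -2.9 kcal/mol to -1.1 kcal/mol for four in five; here it lies inside that range. What to try on a further reaction of the class: take off 1.9 kcal/mol, allow a margin of 1.0 kcal/mol; at least four cases in five stayed inside that. Here: 34.9 kcal/mol with the median correction, 35.4 kcal/mol by the calculation: 0.5 kcal/mol apart, inside the margin.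

How often such an estimate holds was counted on some computed cases of the class; for further cases it may hold less often.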